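Which groups sit on or next to the reacting atoms in `FC(F)(F)[S@:1]([CH2:3][CH:7]=[CH2:4])=[O:9]>>FC(F)(F)[S:1][O:9][CH2:4][CH:7]=[CH2:3]`? The reactant is a single molecule with its sulfur, S1, at the centre. S1 carries three groups: a trifluoromethyl group, the doubly bonded oxygen O9, and an allyl chain attached through its methylene carbon C3. S1 also holds a lone pair, and the drawing marks it as a stereocentre. Along the chain, C3 bears two hydrogens and is joined to C7, which bears one hydrogen. C7 is doubly bonded to C4, a methylene end with two hydrogens. Hydrogen is the only substituent on these three carbons.

As drawn, from left to right, this step is a [2,3]-sigmatropic rearrangement of an allylic sulfoxide or selenoxide (the Mislow-Evans type).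

Which atoms become bonded, and which part? The atoms run in a chain from O9 through S1, C3 and C7 to C4, so O9 and C4 are its two ends. The new bond C4-O9 forms between them. At the other side of the chain, C3-S1 breaks. At the saddle point, these reacting atoms form a ring of five atoms.

What becomes of the bonds that remain? In the same step, C7-C3 rises to a double bond, while C4-C7 drops to a single bond. S1-O9 also drops to a single bond.

What is new in the product? It is a sulfenate ester with an open chain. S1 now bears two groups, the trifluoromethyl group and O9, and the stereocentre drawn at sulfur is gone. O9 links S1 to the allyl chain, which is now attached through C4, and C3 is the new methylene end of the double bond.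

Barriers from the reactant at its lowest located minimum, in electronic energy, in the gas phase, on geometries optimised at B3LYP-D3(BJ)/def2-SVP. At M06-2X/def2-TZVP this step's barrier is 21.9 kcal/mol, at ωB97M-V/def2-TZVP 22.4 kcal/mol: a move by +0.5 kcal/mol. Over 99 steps of the class, computed alike, that change has a median of +0.4 kcal/mol; its middle eight tenths run from -0.2 kcal/mol to +1.0 kcal/mol: this step lies inside that span. Between M06-2X/def2-TZVP and ωB97M-V/def2-TZVP the class's median move is small, +0.4 kcal/mol: on a next step of this class computed alike it is the allowance that counts: 0.6 kcal/mol around the barrier at M06-2X/def2-TZVP with the median added, as in eight of ten or more of these steps. For this step too the sum came within the allowance: 22.3 kcal/mol, 0.1 kcal/mol from its barrier at ωB97M-V/def2-TZVP; with nothing added the two barriers lie 0.5 kcal/mol apart; this step is one of the 99 steps counted.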